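`C[C:5]1(C)[S:3][CH:4]=[CH:1][CH:8]=[C:2]1Oc1ccccc1>>C[C:5](C)=[C:2](Oc1ccccc1)/[CH:8]=[CH:1]\[CH:4]=[S:3]`

`C[C:5]1(C)[S:3][CH:4]=[CH:1][CH:8]=[C:2]1c1cccc(C#N)c1>>C[C:5](C)=[C:2](c1cccc(C#N)c1)/[CH:8]=[CH:1]\[CH:4]=[S:3]`

The pair shown is made of two reactions of a single class: from left to right as drawn, a six-electron ring opening of a 2H-thiopyran, in which the bond from sulfur to the saturated ring carbon breaks, to an open-chain thiocarbonyl compound with a cis middle double bond each time.

Common to both reactions is the skeleton that carries the change. The left-hand side is a six-membered ring of S3, C4, C1, C8, C2 and C5, with two methyl groups on C5. The right-hand side is an open chain of the same atoms, with S3 at one end and C5, still bearing its methyl groups, at the other. The ring is opened at S3-C5, which breaks. S3-C4 rises to a double bond, the thiocarbonyl group of the right-hand side. C5-C2 rises to a double bond, and C8-C1 rises to a double bond. C1-C4 drops to a single bond, and C2-C8 drops to a single bond.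

The two reactions differ in one group, the one on C2. In the phenoxy member an oxygen atom is bound to C2 and links it to a phenyl ring. In the 3-cyanophenyl member a carbon atom of a benzene ring is bound to C2 directly. On the left-hand side this group stands on an atom of the ring next to C5, the carbon that parts from sulfur. On the right-hand side it stands on the same atom, now a member of the double bond to C5. The cyano group stands further off, on the benzene ring, at the position meta to the carbon bound to C2.

One definition serves both members: right-hand side less left-hand side, taken between the reactant and the product, each at its lowest located minimum; the level B3LYP-D3(BJ)/def2-SVP and electronic energy are common to the four reaction energies; lower means further towards the negative; at 1.0 kcal/mol or less apart, two reaction energies are too close to call; reactants and products keep their gas-phase structures, and the solvent model is applied to these in a single-point calculation.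

In the gas phase the reaction energy of the phenoxy member is 13.8 kcal/mol and that of the 3-cyanophenyl member 15.9 kcal/mol; the two differ by 2.1 kcal/mol, with the phenoxy member the lower.

In a conductor-like polarizable continuum model of acetonitrile, 11.0 kcal/mol is computed as the reaction energy of the phenoxy member, 14.6 kcal/mol as that of the 3-cyanophenyl member: a difference of 3.6 kcal/mol, and the phenoxy member lies lower.

Subtracting the phenoxy member's reaction energy from the 3-cyanophenyl member's gives the energy of a formal exchange: the 3-cyanophenyl member's reaction forwards, the phenoxy member's backwards.

As the medium changes, the phenoxy member's reaction energy shifts by -2.8 kcal/mol, the 3-cyanophenyl member's by -1.3 kcal/mol; the difference reads +2.1 kcal/mol in the gas phase and +3.6 kcal/mol in the conductor-like model of acetonitrile and so changes by 1.5 kcal/mol.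

From 205 reactions of this class 222 pairs were formed and counted: the median sizes are 1.5 kcal/mol for the shift of a reaction energy and 0.6 kcal/mol for the change of a difference; in eight pairs out of ten the change stays at 1.3 kcal/mol or less; a lower member is named in the gas phase in 181 pairs; in the conductor-like model of acetonitrile that member stays lower in 173, gives way in none, and the call is too close in 8; this pair was itself counted.

If the pair is a new one of this class, the difference in the conductor-like model of acetonitrile can be put equal to the one in the gas phase, a rule that is off by 1.3 kcal/mol or less eight times out of ten; the ranking is kept in 173 of 181 ranked pairs; for a single reaction energy the median shift is 1.5 kcal/mol, two times the difference's 0.6 kcal/mol or more; the 1.3 kcal/mol reflects how the differences scatter, not how accurate the continuum model is.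

Held against that rule, this pair's difference changes by 1.5 kcal/mol, outside the rule's 1.3 kcal/mol; in the gas phase as in the conductor-like model of acetonitrile, the lower reaction energy belongs to the phenoxy member.

How often such an estimate holds was counted on some computed cases of the class; for further cases it may hold less often.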